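In the alkene `CC[CH:7]=[C:6](C)C`, C7 carries an ethyl group and one hydrogen, while C6 carries two methyl groups and no hydrogen. In `[N-:9]=[N+:8]=[O:5]`, a chain of three atoms, N8 stands in the centre, with N9 at one terminus and O5 at the other. The reaction as drawn is `[N-:9]=[N+:8]=[O:5].CC[CH:7]=[C:6](C)C>>CC[C@@H:7]1[N:9]=[N:8][O:5][C:6]1(C)C`. The step drawn here, read from left to right, is a 1,3-dipolar cycloaddition of nitrous oxide to an alkene. Two bonds form, O5-C6 and N9-C7, and each joins a terminus of the chain to one carbon of the alkene. O5 thus goes to the carbon with the two methyl groups, and N9 to the carbon with the ethyl group. N8 takes no new bond. C6 and C7 each go from three neighbours to four, and N9 and O5 each go from one neighbour to two. C6-C7 drops to a single bond, and O5-N8 drops to a single bond as well. N9-N8 is drawn double on both sides of the arrow. The product is a five-membered ring of three heteroatoms and two carbons. Its two carbons keep their substituents: the ethyl group and the hydrogen on C7, the two methyl groups on C6. C7 is drawn with a defined configuration in the product.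

The drawing leaves open the energies along the path and the distances between the atoms that bond. Throughout, by bond order is meant the Wiberg bond order in the IAO basis. Unless something else is named, barriers are counted from the complex of the two partners and given in electronic energy, in the gas phase, at B3LYP-D3(BJ)/def2-SVP. What are the distances O5-C6 and N9-C7 on the way up? At 26% of the stretch of the path in which the bonds change, the electronic energy at B3LYP-D3(BJ)/def2-SVP in the gas phase is 24.3 kcal/mol above the complex of the two partners, with O5-C6 at 2.29 Å (bond order 0.15), N9-C7 at 2.20 Å (0.23). Where does the transition state lie? The transition state comes at 41% of the stretch of the path in which the bonds change. How high does it stand? The calculation gives a barrier that comes to 26.6 kcal/mol in electronic energy above the complex of the two partners at B3LYP-D3(BJ)/def2-SVP in the gas phase. Beside it stands a barrier that comes to 31.0 kcal/mol in electronic energy above the complex of the two partners at ωB97M-V/def2-TZVP//B3LYP-D3(BJ)/def2-SVP in the gas phase. Is this transition state early or late? Early or late is judged here by the bond orders: on average the two forming bonds have come 37% of their way at the transition state (early under 40%, late over 60%), which makes it early; the place on the way, in per cent of the stretch, is a second measure. The path has a single stage. What are the distances O5-C6 and N9-C7 just beyond the transition state? At 49% of the stretch of the path in which the bonds change, the electronic energy at B3LYP-D3(BJ)/def2-SVP in the gas phase is 26.1 kcal/mol above the complex of the two partners, with O5-C6 at 2.09 Å (bond order 0.35), N9-C7 at 1.96 Å (0.52). From the point at 49% of that stretch the energy has 31.5 kcal/mol yet to fall to the minimum at the product end of the path. The step has a -5.4 kcal/mol reaction energy in electronic energy between the minima at the two ends of the path at B3LYP-D3(BJ)/def2-SVP in the gas phase.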